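The bonds to be made in `[CH2:5]=[N+:8]=[N-:7].FC(F)(F)Oc1ccc([C:3]#[N:6])cc1>>FC(F)(F)Oc1ccc([C:3]2=[N:6][N:7]=[N:8][CH2:5]2)cc1` are C5-C3 and N7-N6, and none of the bonds between the reacting atoms breaks outright as drawn.

As drawn, from left to right, this step is a 1,3-dipolar cycloaddition of a diazo compound to a nitrile.

The diazo compound `[CH2:5]=[N+:8]=[N-:7]` is diazomethane, a chain of three heavy atoms. C5 is a methylene end carrying two hydrogens, N8 stands in the middle with a formal positive charge, and N7 is the terminal nitrogen with a formal negative charge. The nitrile `[N:6]#[C:3]c1ccc(OC(F)(F)F)cc1` has its cyano group on a benzene ring, with C3 triple-bonded to N6. C3 bears the ring and no hydrogen. Opposite the cyano group, in the para position, the ring carries a trifluoromethoxy group, whose oxygen links the ring to a carbon with three fluorines.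

The drawn pairing joins carbon to carbon and nitrogen to nitrogen. C5-C3 forms between the methylene end and the cyano carbon. N7-N6 forms between the terminal nitrogen of the diazo group and the cyano nitrogen. C5-N8 drops to a single bond. C3-N6 drops to a double bond. N8-N7 is drawn as a double bond on both sides of the arrow. The benzene ring and the trifluoromethoxy group are drawn unchanged, and both hydrogens remain on C5.

The product `FC(F)(F)Oc1ccc([C:3]2=[N:6][N:7]=[N:8][CH2:5]2)cc1` holds a new five-membered ring of one methylene carbon, one further carbon and three nitrogens in a row. The benzene ring is now a substituent on that ring at C3, and the formal charges of the diazo group are absent.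

Both barriers count from the separated molecules, at B3LYP-D3(BJ)/def2-SVP in the gas phase, with geometries and harmonic frequencies of that level; in this class two molecules meet at the saddle point.

Zero-point energy is what a molecule's vibrations keep at absolute zero; a barrier takes in its change from starting point to saddle point.

This reaction's barrier: 17.9 kcal/mol in electronic energy, 19.7 kcal/mol with zero-point energy; the correction is +1.8 kcal/mol.

Over 47 counted reactions of the class: a median of +1.4 kcal/mol, +0.9 kcal/mol to +1.8 kcal/mol for four in five.

What to try on a further reaction of the class: add 1.4 kcal/mol, allow a margin of 0.5 kcal/mol; at least four cases in five stayed inside that.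

This reaction's own sum, 19.3 kcal/mol, misses the computed 19.7 kcal/mol by 0.4 kcal/mol: inside the margin.

How often such an estimate holds was counted on some computed cases of the class; for further cases it may hold less often.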